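How does the step `C[C:8](=[CH2:9])[CH-:6][N+:7]#[C:1]C1CCCC1>>C[C:8]1=[CH:6][N:7]=[C:1](C2CCCC2)[CH2:9]1` run, which bonds change on the way, and how high is its barrier?

C1-C9 is the one bond that has to form, and the drawing shows no bond that breaks outright. The remaining drawn changes lie in the chain between the two closing atoms: C8-C9 drops to a single bond, C6-C8 rises to a double bond, and C1-N7, drawn triple on the left, is drawn double on the right. The step drawn here, read from left to right, is a 1,5-electrocyclisation of a C-vinyl nitrile ylide. The product holds a new five-membered ring. A cyclopentyl group sits on C1 and a methyl group on C8, while C9 is a methylene end. Three things are open: how far has C1-C9 come at the transition state, does charge move on the closing atoms, and what does the step cost?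

The optimised saddle point has a C1-C9 distance of 2.44 Å at the transition state, set against a C1-C9 distance of 1.52 Å at the product end of the path. By bond order is meant the Wiberg bond order in the IAO basis, by charge the IAO charge, at B3LYP-D3(BJ)/def2-SVP. On this measure the new bond stands at a C1-C9 bond order of 0.31 at the transition state, and C1-C9 has covered 24% of the way to its product bond order. Along the carbon chain, the same structure holds a C6-C8 bond order of 1.31 and a C8-C9 bond order of 1.55. Around the nitrogen, it holds a C1-N7 bond order of 1.93 and a C6-N7 bond order of 1.38. This is an early transition state. The path runs in one stage.

Now the closing atoms. C1 carries -0.04 e on C1 at the reactant end of the path and 0.05 e on C1 at the transition state. C9 carries -0.34 e on C9 at the reactant end of the path and -0.35 e on C9 at the transition state.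

That leaves the cost of the step. The level is B3LYP-D3(BJ)/def2-TZVP//B3LYP-D3(BJ)/def2-SVP in the gas phase and the energies are given in electronic energy, unless something else is named; a barrier is counted from the minimum at the reactant end of the path. The calculation gives a barrier above the minimum at the reactant end of the path, in electronic energy at B3LYP-D3(BJ)/def2-TZVP//B3LYP-D3(BJ)/def2-SVP in the gas phase that comes to 12.1 kcal/mol. Does a continuum medium shift this barrier? The barrier, counted from the reactant at its lowest located minimum, moves by 0.6 kcal/mol, which counts as about the same, on the way from the gas phase into the SMD (solvation model based on density) continuum model of acetonitrile, at B3LYP-D3(BJ)/def2-SVP, in electronic energy. The step ends with a reaction energy of -39.5 kcal/mol between the minima at the two ends of the path, in electronic energy at B3LYP-D3(BJ)/def2-TZVP//B3LYP-D3(BJ)/def2-SVP in the gas phase. On the same geometries the more reliable ωB97M-V/def2-TZVP gives this step a reaction energy of -49.1 kcal/mol.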